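How high is the climb in the step below, and where along that climb does the transition state lie? The step as drawn is `O=[N+]([O-])c1cccc([C:7]#[N+:2][N-:3][CH:6]=[CH2:9])c1>>O=[N+]([O-])c1cccc([C:7]2=[N:2][N:3]=[CH:6][CH2:9]2)c1`. As drawn, from left to right, this step is a 1,5-electrocyclisation of an N-vinyl nitrile imine.

The reactant is an open chain of five atoms, C7, N2, N3, C6 and C9. It is drawn with a triple bond between C7 and N2, a positive formal charge on N2, a negative formal charge on N3, and a double bond between C6 and the terminal methylene carbon C9. C7 also carries a benzene ring with a nitro group in the meta position. The product is a five-membered ring made of the same five atoms. One bond forms, C7-C9, and no bond breaks as drawn. The other changes lie within the chain: C6-C9 drops to a single bond, N3-C6 rises to a double bond, and C7-N2 goes from triple to double.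

How long is the new bond at the saddle point? How far has each bond of the chain moved there? Does charge pass between the two carbons that join?

The optimised structure has C7-C9 at 2.40 Å at the transition state and C7-C9 at 1.50 Å at the product end of the path. The bond orders are of Wiberg's kind, in the IAO basis and the charges are IAO charges, at B3LYP-D3(BJ)/def2-SVP. The new bond enters with a C7-C9 bond order of 0.33 at the transition state, and C7-C9 has made 27% of its change in bond order. Within the chain, the calculation has an N3-C6 bond order of 1.34 and a C6-C9 bond order of 1.57. The bonds to the two nitrogens stand at a C7-N2 bond order of 1.97 and an N3-N2 bond order of 1.36.

For the charge question, the two end carbons carry 0.05 e on C7 at the reactant end of the path and -0.36 e on C9. These two atoms then carry 0.04 e on C7 at the transition state and -0.36 e on C9.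

Placing this structure on the path, the transition state is early, and the path has a single stage.

How high, then, is the climb? Unless something else is named, an energy here is a free energy (harmonic, 1 M) at PBE0-D3(BJ)/def2-TZVP on geometries from B3LYP-D3(BJ)/def2-SVP in the gas phase, and a barrier is counted from the minimum at the reactant end of the path. The calculation gives a barrier of 16.7 kcal/mol in free energy (harmonic, 1 M) above the minimum at the reactant end of the path at PBE0-D3(BJ)/def2-TZVP//B3LYP-D3(BJ)/def2-SVP in the gas phase.

What happens with a continuum around the molecule? Going from the gas phase to the SMD (solvation model based on density) continuum model of acetonitrile at B3LYP-D3(BJ)/def2-SVP, in electronic energy, moves the barrier, counted from the reactant at its lowest located minimum, by 0.4 kcal/mol, which counts as about the same.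

Where does the step end? The path closes at the ring, with a reaction energy in free energy (harmonic, 1 M) between the minima at the two ends of the path at PBE0-D3(BJ)/def2-TZVP//B3LYP-D3(BJ)/def2-SVP in the gas phase that comes to -41.9 kcal/mol.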